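A: The reaction as drawn is `c1c(S(=O)(n2ccc(n2)-c2cc3[c:1]([cH:4][cH:8]2)OC(C)(CC3)C)=O)ccc(C(C)(C)C)c1.[CH3:2]>>c1(S(n2ccc(C3[CH:8][C@H:4]([C:1]4=C(C=3)CCC(C)(O4)C)[CH3:2])n2)(=O)=O)ccc(C(C)(C)C)cc1`. The forecaster thought a strong new carbon-carbon bond should repay the ring for its lost aromatic character. As drawn, the step is an addition of a small carbon radical to a ring carbon of a six-membered aromatic ring. As drawn, C4-C2 forms, and C4 becomes a ring carbon bearing hydrogen and the new methyl group, with the unpaired electron drawn on C8.

B: Where did the forecaster expect the unpaired electron to go?

A: The forecaster reasoned that it would spread over a pentadienyl system. The forecaster expected an exothermic step with an early transition state.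

B: And the substituents on the ring?

A: The forecaster reasoned that the pyrazole ring would act only through a mild inductive withdrawal. It thought the sulfonyl group would help. That should make the ring slightly more receptive to a weakly nucleophilic methyl radical.

B: What height came out of that reasoning?

A: The forecaster concluded that the barrier should lie close to that of methyl addition to plain benzene, or slightly lower.

B: And the forming bond?

A: An early transition state should keep it much longer than in the product. The forecaster assumed a distance like those of typical methyl additions to aromatic rings.

B: Then on to the calculation.

A: For the energies, numbers mean gas-phase electronic energy, counted from the separated molecules. The origin of both geometries and energies is OrbMol v2, a neural network potential.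

B: How high is the climb?

A: This step has a 7.3 kcal/mol barrier. The blind forecast of 7.5 kcal/mol for the barrier proved 0.2 kcal/mol too high. The path began from a single initial conformer.

B: And the energy of the whole step?

A: The computation finds a -18.8 kcal/mol reaction energy between the separate, relaxed molecules of the two sides.

B: How do the two ring bonds at C4 look?

A: The optimised structures give C8-C4 of length 1.38 Å at the start of the path and C4-C1 at 1.39 Å in the path's first minimum. Next comes C8-C4 at 1.40 Å in the transition structure, with C4-C1 at 1.41 Å at the saddle. Then come C8-C4 at 1.50 Å at the product end and C4-C1 at 1.50 Å at the product end.

B: That leaves the new bond.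

A: The computed geometry has C4-C2 measuring 1.54 Å at the path's product end. Against that stands C4-C2 at 2.20 Å in the transition structure. The forecast of 2.30 Å for C4-C2 ended up 0.10 Å too long. The potential was trained to match ωB97M-V with def2-TZVPD. The energy of the separated reactants was raised by four tenths of a kcal/mol, to match DFT on steps of this kind.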